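`CC(=O)c1ccc([C:6](C)(C)[C:5](=[O:9])[N-:4][Cl:3])cc1`

When chloride leaves N4, where does C6 stand on its way from C5 to N4? The step as drawn is `CC(=O)c1ccc([C:6](C)(C)[C:5](=[O:9])[N-:4][Cl:3])cc1>>CC(=O)c1ccc([C:6](C)(C)[N:4]=[C:5]=[O:9])cc1.[Cl-:3]`. The step drawn here, read from left to right, is a Hofmann rearrangement of an N-haloamide anion to an isocyanate and a halide ion. In the reactant, C6 carries two methyl groups and a benzene ring with an acetyl group para to it, and its fourth bond goes to the carbonyl carbon C5. C5 is also joined to O9 and to N4, and N4 bears both the negative charge and the chlorine Cl3. Comparing the two sides of the arrow, C6-N4 forms, while C6-C5 and N4-Cl3 break, and C5-N4 rises to a double bond. C6 keeps its two methyl groups and its ring, so only its fourth bond changes partner. Does chloride leave on its own, does C6 move on its own, or do both events belong to one passage? The path has a single stage. The reactant has a C6-C5 distance of 1.57 Å at the reactant end of the path and an N4-Cl3 distance of 1.82 Å. The optimised saddle point, with a single imaginary frequency of 428i cm-1, has lengths of 2.25 Å for C6-N4 and 1.82 Å for C6-C5 and 2.36 Å for N4-Cl3 at the transition state. The product end has a C6-N4 distance of 1.46 Å at the product end of the path. The charges are IAO charges and the bond orders are of Wiberg's kind, in the IAO basis, at B3LYP-D3(BJ)/ma-def2-SVP (with p functions on hydrogen). How far has each of the three bonds come at the saddle point? N4-Cl3 stands at 60% of its change in bond order at the transition state, while C6-C5 stands at 43% of its change in bond order, and C6-N4 stands at 19% of its change in bond order. As for the sequence, along the path N4-Cl3 changes before C6-N4, and along the path C6-N4 lags behind C6-C5. On average the three forming and breaking bonds stand at 40% of their change in bond order at the transition state, and the saddle point is central. Which atoms carry the negative charge on the way to that point? The chlorine goes from a charge of -0.14 e on Cl3 at the reactant end of the path to a charge of -0.66 e on Cl3 at the transition state. Nitrogen N4 goes from a charge of -0.53 e on N4 at the reactant end of the path to a charge of -0.36 e on N4 at the transition state. How high is the crossing, and where does the step end? Unless something else is named, barriers are counted from the minimum at the reactant end of the path and given in electronic energy, in a conductor-like polarizable continuum model of water, at ωB97M-V/def2-TZVP//B3LYP-D3(BJ)/ma-def2-SVP (with p functions on hydrogen); the geometries were optimised in that medium too. The calculation gives a barrier that comes to 21.9 kcal/mol in electronic energy above the minimum at the reactant end of the path at ωB97M-V/def2-TZVP//B3LYP-D3(BJ)/ma-def2-SVP (with p functions on hydrogen) in a conductor-like polarizable continuum model of water. The computed path closes with a -40.7 kcal/mol reaction energy in electronic energy between the minima at the two ends of the path at ωB97M-V/def2-TZVP//B3LYP-D3(BJ)/ma-def2-SVP (with p functions on hydrogen) in a conductor-like polarizable continuum model of water.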